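Start with what is drawn. The azide is `Clc1ccc([N:2]=[N+:7]=[N-:8])cc1`: N2 carries the chlorophenyl ring, N7 stands in the middle of the nitrogen chain, and N8 at the end carries nothing. Its partner is the nitroalkene `O=[N+]([O-])[CH:9]=[CH2:4]`: C9 carries the nitro group and one hydrogen, while C4 is a bare methylene end with two hydrogens. The double bond C4-C9 joins those two carbons.

The two ends of the azide can meet the two ends of the alkene in two ways. One way is drawn as `Clc1ccc([N:2]=[N+:7]=[N-:8])cc1.O=[N+]([O-])[CH:9]=[CH2:4]>>O=[N+]([O-])[C@@H:9]1[N:8]=[N:7][N:2](c2ccc(Cl)cc2)[CH2:4]1`, and its name is the substituted carbon at terminal nitrogen path. Here N8-C9 and N2-C4 form, and the product is `O=[N+]([O-])[C@H]1CN(c2ccc(Cl)cc2)N=N1`. The other way is drawn as `Clc1ccc([N:2]=[N+:7]=[N-:8])cc1.O=[N+]([O-])[CH:9]=[CH2:4]>>O=[N+]([O-])[C@@H:9]1[N:2](c2ccc(Cl)cc2)[N:7]=[N:8][CH2:4]1`, the substituted carbon at substituted nitrogen path. Here N2-C9 and N8-C4 form, and the product is `O=[N+]([O-])[C@H:9]1[CH2:4][N:8]=[N:7][N:2]1c1ccc(Cl)cc1`. Each product holds a ring of five atoms, and on each way C4-C9 and N2-N7 drop to single bonds.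

The same atoms end up in the ring, and the difference lies in who sits next to whom. In the product of the terminal nitrogen path, C4 stands between the nitro-bearing C9 and the aryl-bearing N2. In the product of the other path, C9 is bonded straight to N2, with the nitro group and the aryl ring on neighbouring ring atoms. Anyone planning this reaction wants to know how high the barrier is along each of these two ways.

The forecaster reasoned that the nitro group would pull electron density out of the double bond. It reasoned that the decisive interaction would be the azide's filled orbital donating into the alkene's empty orbital. It mistakenly expected the filled orbital to be largest on N8, though in an azide that orbital is larger on the substituted nitrogen, here N2. It expected the empty orbital to be concentrated on C4 and not on C9. On that basis, the forecaster thought that N8 should pair with C4 and leave N2 to close onto C9. The forecaster judged that this supposed electronic match would outweigh any penalty from the aryl ring and the nitro group standing on neighbouring atoms. The forecaster expected that the substituted carbon at substituted nitrogen path would have the lower barrier by a clear gap.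

The level is ωB97M-V/def2-TZVP//B3LYP-D3(BJ)/def2-SVP in the gas phase, the energies are given in electronic energy and a barrier is counted from the separated molecules, unless something else is named. Start with the order of the two barriers. The blind forecast that the substituted carbon at substituted nitrogen path would have the lower barrier does not hold: the barrier in electronic energy above the separated molecules at ωB97M-V/def2-TZVP//B3LYP-D3(BJ)/def2-SVP in the gas phase on the substituted carbon at substituted nitrogen path, 17.2 kcal/mol, is higher than that on the substituted carbon at terminal nitrogen path, 15.3 kcal/mol. As for the size of the gap, the blind forecast of 3.0 kcal/mol for the gap by which the substituted carbon at substituted nitrogen path would lie below the other, both barriers taken in electronic energy above the separated molecules at ωB97M-V/def2-TZVP//B3LYP-D3(BJ)/def2-SVP in the gas phase, came out 4.9 kcal/mol too large. In the calculation, the barrier in electronic energy above the separated molecules at ωB97M-V/def2-TZVP//B3LYP-D3(BJ)/def2-SVP in the gas phase of the substituted carbon at substituted nitrogen path lies 1.9 kcal/mol above that of the substituted carbon at terminal nitrogen path. The substituted carbon at terminal nitrogen path is favoured over the substituted carbon at substituted nitrogen path, of the paths computed.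

Next come the structures at the top of the two climbs, and the pair of forming bonds on each path. N8-C9 at the transition state of the substituted carbon at terminal nitrogen path, 2.19 Å, is longer than N2-C4, 2.02 Å. N2-C9 at the transition state of the substituted carbon at substituted nitrogen path, 2.13 Å, is longer than N8-C4, 2.01 Å.

A length gives one view of a saddle point, and a bond order gives another. Bond orders are Wiberg bond orders in the IAO basis, at B3LYP-D3(BJ)/def2-SVP. On those terms, the two paths are about the same in the mean share of their change in bond order that the two forming bonds have made and the synchronicity, all at the transition state. The transition state is early in both paths.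

Now the two products, each set against the starting pair. The reaction energy in electronic energy between the separate, relaxed molecules of the two sides at ωB97M-V/def2-TZVP//B3LYP-D3(BJ)/def2-SVP in the gas phase on the substituted carbon at terminal nitrogen path, -29.0 kcal/mol, is higher than that on the substituted carbon at substituted nitrogen path, -31.7 kcal/mol.

One last look at the two barriers. The barrier in electronic energy above the separated molecules at B3LYP-D3(BJ)/def2-SVP in the gas phase on the substituted carbon at terminal nitrogen path, 10.5 kcal/mol, and that on the substituted carbon at substituted nitrogen path, 10.7 kcal/mol, are about the same.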